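I start with two of the four, the methoxy member and the chloro member. Their dienes are `CO[C:3]1=[CH:5][CH:9]=[CH:7]C1` and `Cl[C:3]1=[CH:5][CH:9]=[CH:7]C1`. Both react with `O=C/[CH:6]=[CH:8]/Cl`. I write out the whole step for the methoxy member: `CO[C:3]1=[CH:5][CH:9]=[CH:7]C1.O=C/[CH:6]=[CH:8]/Cl>>CO[C@@:3]12C[C@@H:7]([CH:9]=[CH:5]1)[C@@H:8](Cl)[C@@H:6]2C=O`.

Now I look at what all four share. Each diene is a five-membered ring. Its double bonds are C3-C5 and C9-C7, and a methylene carbon closes the ring between C3 and C7. The partner has one carbon-carbon double bond, C6-C8, with the aldehyde group on C6 and chlorine on C8. Two bonds form: C3-C6 and C7-C8. C5-C9 rises to a double bond. C3-C5 drops to a single bond, C9-C7 drops to a single bond, and C6-C8 drops to a single bond. The atoms C3, C5, C9, C7, C8 and C6 make up a ring of six atoms at the transition state.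

Next I ask what differs. One thing does: the group on C3. The other two dienes are `CC[C:3]1=[CH:5][CH:9]=[CH:7]C1` in the ethyl member and `C[C:3]1=[CH:5][CH:9]=[CH:7]C1` in the methyl member. C3 is a reacting atom, and it takes up the new bond to C6. The varied group therefore sits directly on a carbon whose bonds change. In each product, C3 is bound to the group, to C5, to C6 and to the methylene carbon. C7, at the other diene end, keeps its hydrogen.

I sort the members by the atom bound to C3. That gives three sets. The ethyl and methyl members attach through carbon. The methoxy member attaches through oxygen. The chloro member has chlorine itself on C3.

That leaves three questions. How high is the climb for each member? Which other quantity moves along with that climb? And what are the two new distances at the transition state?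

I take the energies now. What follows is electronic energy at ωB97M-V/def2-TZVP on geometries from B3LYP-D3(BJ)/def2-SVP in the gas phase wherever nothing else is named, with each barrier counted from the separated molecules. Each member's transition state is the exo one; the endo paths are not compared here. As computed, in rising order of the barrier in electronic energy above the separated molecules at ωB97M-V/def2-TZVP//B3LYP-D3(BJ)/def2-SVP in the gas phase: the methoxy member, 12.3 kcal/mol; the ethyl member, 13.4 kcal/mol, and the methyl member, 13.4 kcal/mol, about the same; the chloro member, 15.2 kcal/mol. The spread across the four is a range of 2.9 kcal/mol between the lowest and the highest value of the barrier in electronic energy above the separated molecules at ωB97M-V/def2-TZVP//B3LYP-D3(BJ)/def2-SVP in the gas phase in the series.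

I will compare one other quantity at a time. The energy of the whole step comes next. How does it run across the members? In the calculation, in rising order of the reaction energy in electronic energy between the separate, relaxed molecules of the two sides at ωB97M-V/def2-TZVP//B3LYP-D3(BJ)/def2-SVP in the gas phase: the chloro member, -31.0 kcal/mol, and the methyl member, -30.1 kcal/mol, and the ethyl member, -30.0 kcal/mol, about the same; the methoxy member, -28.2 kcal/mol.

Now I turn to the geometry of the transition state. I read C7-C8 now, the new bond at the other diene end. The optimised structures have C7-C8 at 2.05 Å at the transition state of the chloro member and C7-C8 at 2.04 Å at the transition state of the methoxy member.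

A distance is one measure. Bond order is another, and I want it for both new bonds. Bond orders are Wiberg bond orders in the IAO basis, at B3LYP-D3(BJ)/def2-SVP. I stay with C7-C8 for the moment. C7-C8 has covered 48% of the way to its product bond order at the transition state of the chloro member. C7-C8 has covered 47% of the way to its product bond order at the transition state of the methoxy member. The two remaining members come next: C7-C8 has covered 48% of the way to its product bond order at the transition state of the methyl member, and C7-C8 has covered 48% of the way to its product bond order at the transition state of the ethyl member.

What about the bond at the carbon with the varied group? In rising order of the share of its change in bond order that C3-C6 has made at the transition state: the methoxy member, 12%; the methyl member, 22%, and the ethyl member, 23%, and the chloro member, 25%, about the same.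

Which of the two new bonds has come further within a single member? I check the two members I began with. At the transition state of the chloro member, C7-C8 is further along than C3-C6. For the oxygen-bound group I ask the same thing. At the transition state of the methoxy member, C3-C6 is less advanced than C7-C8.

Where on the path does the transition state stand in these members? The transition state is early in all four members.

I come back to C3 once more. The distance C3-C6 at the transition state is the next quantity to set out for all four. In rising order of the length of C3-C6 at the transition state: the chloro member, 2.51 Å; the ethyl member, 2.58 Å, and the methyl member, 2.60 Å, about the same; the methoxy member, 2.83 Å. Does the C3-C6 distance at the transition state go along with the barrier here?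

Among the four members, in every pair that differs in both, the lower barrier in electronic energy above the separated molecules at ωB97M-V/def2-TZVP//B3LYP-D3(BJ)/def2-SVP in the gas phase goes with the longer C3-C6 distance at the transition state.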